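`C[Si](C)(C)[CH:2]=[N+:1]=[N-:9].FC(F)[C:3]#[CH:6]`

Bonds to make: C2-C6 and N9-C3, with none to break outright, in `C[Si](C)(C)[CH:2]=[N+:1]=[N-:9].FC(F)[C:3]#[CH:6]>>C[Si](C)(C)[C@@H:2]1[N:1]=[N:9][C:3](C(F)F)=[CH:6]1`. The step drawn here, read from left to right, is a 1,3-dipolar cycloaddition of a diazo compound to an alkyne. The diazo compound is a chain of C2, N1 and N9, drawn with a formal plus charge on N1 and a formal minus charge on N9. C2 carries one hydrogen and a trimethylsilyl group. The alkyne is a terminal one: C6 carries the hydrogen, and C3 carries the difluoromethyl group. Note the pairing: C2, the carbon with the silyl group, bonds to C6, the alkyne carbon with the hydrogen, and the chain end N9 bonds to C3, the carbon with the difluoromethyl group. C2-N1 drops to a single bond, and C6-C3 drops to a double bond. The product is a five-membered ring of C2, N1, N9, C3 and C6, with no formal charges. C2 has four different neighbours in the product: hydrogen, the silyl group, N1 and C6. Barriers are told in electronic energy, at B3LYP-D3(BJ)/def2-SVP; the structures are the gas-phase ones throughout, and a solvent model is laid on them in single-point calculations; barriers are heights above the separated molecules. This step has a barrier of 9.2 kcal/mol in a conductor-like polarizable continuum model of acetonitrile and one of 8.0 kcal/mol in the SMD (solvation model based on density) continuum model of acetonitrile, and the shift is -1.2 kcal/mol. With 520 steps of this class counted, the shift of the barrier has -0.8 kcal/mol as its median and -1.3 kcal/mol to -0.2 kcal/mol as the span of eight in ten; this step belongs to those counted and lies within that span. With a further step of the class in view, the barrier in the SMD model of acetonitrile is estimated as the one in the conductor-like model of acetonitrile less 0.8 kcal/mol; that estimate has a margin of 0.6 kcal/mol, the farthest that the span runs from its median; the margin speaks of the shift alone and leaves open whether either model is right; the margin of this class is larger than half of its median shift (0.6 kcal/mol against 0.8 kcal/mol): in eight of ten counted steps the barrier shifts the same way, by -1.3 kcal/mol at one end and -0.2 kcal/mol at the other. Worked through for this step, 9.2 kcal/mol less 0.8 kcal/mol equals 8.4 kcal/mol; in the SMD model of acetonitrile the calculation finds 8.0 kcal/mol, and that leaves 0.4 kcal/mol, inside the margin; with nothing taken off the gap would be 1.2 kcal/mol.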